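Notes to self on this one step: `C1=CC(=O)C=CC1=Nc1cc([c:5]([O-:7])c(Cl)c1)Cl.[CH2:8](C=C)[Br:1]>>c1c(N=C2C=CC(=O)C=C2)cc([c:5](c1Cl)[O:7][CH2:8]C=C)Cl.[Br-:1]`.

The forecaster pictured a single step, with O7 attacking C8 from the rear as bromide left. The step is a halide displacement at carbon by an aryloxide. As drawn, O7 carries the formal negative charge and sits on C5 of a ring with a chlorine on each neighbouring carbon. C8 is the methylene carbon of the allyl bromide, bonded to the vinyl group and to Br1. In the products O7-C8 has formed and C8-Br1 has broken.

The forecaster judged the nucleophile a poor one. It reasoned that the two chlorines would withdraw charge from O7. It also reasoned that conjugation through the ring and the imine nitrogen would carry charge into the carbonyl group. The forecaster expected the vinyl group to help a little by overlapping with the orbital at C8. It thought bromide a good leaving group.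

For the height, the forecaster reasoned that the attraction between ion and dipole would hold the electronic saddle point just above the separated partners. It argued that this weak anion would leave the saddle point slightly above them. Joining two molecules into one should then add a free-energy cost on top. The forecaster inferred its barrier from those two terms.

For the geometry, the forecaster reasoned that so stabilized an anion would put the transition state fairly centrally or slightly late. It expected C8-Br1 to be stretched beyond its reactant length and O7-C8 to stay above its final length.

Behind both energies and geometries stands OrbMol v2, a neural network potential. For the energies: barriers count from the separated molecules, in gas-phase free energy (Grimme's treatment of low modes, at 298 K and 1 atm), if nothing else is said.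

The computation finds a 23.2 kcal/mol barrier. The blind guess of 16.0 kcal/mol for the barrier came out 7.2 kcal/mol too low. For the whole step it gives a reaction energy of 11.7 kcal/mol between the separated, relaxed molecules of the two sides. The path was followed from one starting conformer.

Next, the bonds themselves. GFN2-xTB provided the Wiberg bond orders and the charges. The computed structure has O7-C8 with a bond order of 0.42 in the transition structure, C8-Br1 with a bond order of 0.30 and C5-O7 with a bond order of 1.31. On the two partners, the substrate has given up charge at the transition state, and the allyl bromide has taken up charge at the saddle point.

Now the carbon-bromine distance: the optimised structures have C8-Br1 of length 1.97 Å at the reactant end and C8-Br1 at 2.66 Å at the saddle. The forecast of 2.38 Å for C8-Br1 came out 0.28 Å too short.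

On the oxygen side, the computed geometries give an O7-C8 distance of 1.47 Å in the path's last minimum and O7-C8 at 1.92 Å at the saddle. The forecast of 2.02 Å for O7-C8 was 0.10 Å too long. The potential mimics ωB97M-V/def2-TZVPD. In a polar solvent, which stabilises the halide ion, such an alkylation as a rule runs downhill; the uphill reaction energy holds for the gas phase.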